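Two ester groups and an ethyl group sit on the reacting carbons in this drawing: `COC(=O)[C:2]#[N+:4][S-:1].CC[C:6]#[C:9]C(=O)OC>>CC[c:6]1[c:2](C(=O)OC)[n:4][s:1][c:9]1C(=O)OC`. The step drawn here, read from left to right, is a 1,3-dipolar cycloaddition of a nitrile sulfide to an alkyne.

On the left stand two separate molecules. The nitrile sulfide is a short open chain: a methyl ester group on C2, a triple bond from C2 to N4, and S1 at the end of the chain. N4 carries a formal positive charge and S1 a formal negative charge. The alkyne has its triple bond between C6 and C9, with an ethyl group on C6 and a methyl ester group on C9. Each ester group is attached to its reacting carbon through the carbonyl carbon.

On the right stands one molecule, an isothiazole, and it carries no formal charges. Its five-membered ring holds three carbons, one nitrogen and one sulfur. Two bonds are new on the product side. C2-C6 forms between the ester-bearing carbon of the nitrile sulfide and the ethyl-bearing carbon of the alkyne. S1-C9 forms between the sulfur end of the nitrile sulfide and the ester-bearing carbon of the alkyne. No pair of bonded atoms comes apart in the drawing. The two triple bonds of the left side, between C2 and N4 and between C6 and C9, are gone, and those atom pairs are neighbours in the ring of the product.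

The class is one in which two molecules become one; energies, geometries and harmonic frequencies alike come from B3LYP-D3(BJ)/def2-SVP, gas phase; the two reaction energies told here are taken between the separate, relaxed molecules of the two sides, as the product side's energy less the reactant side's. A correction of +4.0 kcal/mol leads from this step's reaction energy of -88.8 kcal/mol in electronic energy to -84.8 kcal/mol with zero-point energy. The correction is a change in zero-point energy, the energy that every vibration keeps even at absolute zero: one molecule made from two has more vibrations than the two had together. Over all 22,029 computed steps in which two molecules become one, whatever their class, none larger than 28 non-hydrogen atoms, the median of the corrections is +4.5 kcal/mol and four in five fall between +3.4 kcal/mol and +5.6 kcal/mol; without a class to go by, the estimate is the electronic reaction energy plus 4.5 kcal/mol, give or take 1.1 kcal/mol. That count is mostly of cycloadditions, though, and a whole class of any kind can lie outside its margin. Within the class, over 396 counted steps, the correction has its median at +4.1 kcal/mol; +3.6 kcal/mol to +4.8 kcal/mol holds four of five; this step lies inside that range. With the class known, add 4.1 kcal/mol to a further step's electronic reaction energy to get the one with zero-point energy, with a margin of 0.7 kcal/mol (how far that range reaches from its median); neither margin says how accurate a reaction energy is at this level: each measures the spread of the correction. For this step the count of molecules alone leads to -84.3 kcal/mol, the calculation to -84.8 kcal/mol: a gap of 0.5 kcal/mol, inside the count's margin of 1.1 kcal/mol. The class's rule on this step: -88.8 kcal/mol plus 4.1 kcal/mol gives -84.7 kcal/mol, 0.1 kcal/mol from the computed -84.8 kcal/mol, inside the class's margin of 0.7 kcal/mol; here the class's rule comes nearer.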